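Hydrogen member: `C[SiH:4](C)[CH2:9][CH:1]=[O:6]>>C[SiH:4](C)[O:6][CH:1]=[CH2:9]`. Acetyl member: `CC(=O)[C:1](=[O:6])[CH2:9][SiH:4](C)C>>CC(=O)[C:1]([O:6][SiH:4](C)C)=[CH2:9]`. One class holds both reactions shown: taken from left to right as drawn, either one is a 1,3-shift of a silyl group from carbon to oxygen.

Same in both: the four reacting atoms. On the left-hand side, C1 and O6 form a carbonyl, C9 is a methylene on C1, and Si4 is bonded to C9 and carries two methyl groups and one hydrogen. On the right-hand side, Si4 is bonded to O6, and C9 is a methylene end doubly bonded to C1. New on the right: Si4-O6 forms. Gone from the left: Si4-C9 breaks. C9-C1 rises to a double bond, and C1-O6 drops to a single bond. One group differs, the one on C1: a hydrogen in the hydrogen member, an acetyl group in the acetyl member. On both sides it is on C1, itself an atom whose bonds change, and next to O6 and C9, the two atoms that make or lose a bond to Si4.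

The same structures, those optimised in the gas phase, are used in both media; a reaction energy is, for both members, the difference between the reactant and the product, each at its lowest located minimum, left-hand side subtracted from right-hand side; which member has the lower, that is the more negative, reaction energy is said only for differences above 1.0 kcal/mol; the reaction energies compared are electronic ones, from the single level B3LYP-D3(BJ)/def2-SVP. The reaction energies in the gas phase are -9.5 kcal/mol (the hydrogen member) and -11.8 kcal/mol (the acetyl member); the two differ by 2.3 kcal/mol, with the acetyl member the lower. Taken in a conductor-like polarizable continuum model of toluene, the reaction energy is -8.5 kcal/mol in the hydrogen member's case and -11.0 kcal/mol in the acetyl member's: a difference of 2.5 kcal/mol, and the acetyl member lies lower. On paper, the acetyl member's reaction forwards and the hydrogen member's backwards add up to an exchange, whose energy is the acetyl member's reaction energy less the hydrogen member's. From the gas phase to the conductor-like model of toluene, +1.0 kcal/mol is the shift of the hydrogen member's reaction energy and +0.8 kcal/mol that of the acetyl member's; with its sign, the difference is -2.3 kcal/mol before and -2.5 kcal/mol after the change, 0.2 kcal/mol apart. Within the class (196 counted pairs from 185 reactions), the median sizes are 1.0 kcal/mol for the shift of a reaction energy and 0.2 kcal/mol for the change of a difference; in eight pairs out of ten the change stays at 0.4 kcal/mol or less; a lower member is named in the gas phase in 145 pairs; in the conductor-like model of toluene that member stays lower in 143, gives way in none, and the call is too close in 2; this pair was itself counted for the class. Given a further pair from this class, the difference in the gas phase is kept as the estimate in the conductor-like model of toluene, with 0.4 kcal/mol either way covering eight cases out of ten; the ranking is kept in 143 of 145 ranked pairs; for a single reaction energy the median shift is 1.0 kcal/mol: at least twice a difference's 0.2 kcal/mol; whether the continuum model is right in itself, these counts do not say. In this pair the difference changes by 0.2 kcal/mol, within the rule's 0.4 kcal/mol; the ranking is the same both times: the acetyl member lies lower in the gas phase and in the conductor-like model of toluene.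

How often such an estimate holds was counted on some computed cases of the class; for further cases it may hold less often.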